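The bonds to be made and broken carry their atom labels in `CN(C)C(=O)C1=[CH:3][C@@H:2]2[N:10]=[N:1][C@@:4]1(C)[N:5]=[N:9]2>>CN(C)C(=O)c1[c:4](C)[n:1][n:10][cH:2][cH:3]1.[N:9]#[N:5]`.

As drawn, from left to right, this step is a retro-Diels-Alder loss of dinitrogen from the bicyclic adduct of an azine and an alkyne.

Which bonds are lost, and which are new? C4-N5 breaks and C2-N9 breaks. No pair of atoms that stand apart on the left is bonded on the right.

What is the molecule on the left? It is a bicycle with C2 and C4 as bridgeheads, linked by three bridges of two atoms each. One bridge is N1 and N10, joined by a double bond. One is N5 and N9, also joined by a double bond. The third is C3 and a further ring carbon, again doubly bonded, with that carbon attached to C4.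

What sits at the reacting atoms? C4 carries a methyl group, and the ring carbon next to it carries the dimethylamide group. C2 and C3 each carry one hydrogen.

What stands on the right? There are two molecules. N5 and N9 make up dinitrogen, with N5-N9 as a triple bond. The other molecule is a pyridazine, a six-membered ring of C4, N1, N10, C2, C3 and the carbon with the dimethylamide group.

The energies are electronic, in the gas phase; the geometries come from B3LYP-D3(BJ)/def2-SVP and stay the same at both levels; a reaction energy is the difference between the separate, relaxed molecules of the two sides.

For this step the calculation gives a reaction energy of -58.2 kcal/mol at B3LYP-D3(BJ)/def2-SVP and of -62.7 kcal/mol at B3LYP-D3(BJ)/def2-TZVP; that is a shift of -4.5 kcal/mol.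

In this class, with 44 steps counted, the shift has a median of -4.2 kcal/mol, eight of ten from -4.5 kcal/mol to -4.0 kcal/mol; this step, one of those counted, lies at the lower end of that span.

On a further step of the class, the estimate of the reaction energy at B3LYP-D3(BJ)/def2-TZVP is the value at B3LYP-D3(BJ)/def2-SVP less 4.2 kcal/mol, give or take 0.3 kcal/mol (how far the span above reaches from its median); the margin tells how well the one level can stand in for the other in this class, not how accurate either is.

Worked on this step, -58.2 kcal/mol less 4.2 kcal/mol makes -62.4 kcal/mol, against -62.7 kcal/mol at B3LYP-D3(BJ)/def2-TZVP; the difference, 0.3 kcal/mol, is inside the margin.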